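Start with the groups around the reacting atoms in `COC(OC)/[C:1](=[N:8]\C)[O:6][c:5]1ccccc1>>COC(OC)[C:1]([N:8](C)[c:5]1ccccc1)=[O:6]`. On the left, C1 has three neighbours: N8 through a double bond, O6 through a single bond, and the central carbon of the dimethoxymethyl group, which holds two methoxy groups and one hydrogen. N8 has two neighbours, C1 and a methyl group. O6 links C1 to C5, and C5 is one carbon of an unsubstituted phenyl ring. So the left side is an imidate with a phenyl group on its oxygen. Neither side has a formal charge. Both sides hold the same atoms, one molecule going to one molecule, so this is an isomerisation: no partner comes in and nothing leaves.

Now the right side. C1 keeps the dimethoxymethyl group, but it is a carbonyl carbon now. O6 is bound to C1 alone, and N8 holds three carbons: C1, the methyl group and C5. That makes the right side a tertiary amide. Net result: the phenyl group has gone from oxygen to nitrogen, attached through C5 at both ends.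

Worth sorting the changes into two swaps. One is at C5, which trades O6 for N8 as its partner. The other is at C1, where the double bond passes from N8 to O6. O6 and N8 are both neighbours of C1, so C5 passes between two atoms that share a neighbour. The phenyl ring keeps its six carbons, and none of the bonds inside it changes. The same goes for the bonds of the dimethoxymethyl and methyl groups: in this drawing they are bystanders.

How high is the saddle point for this shift?

No structure was relaxed in a solvent: each number there rests on single points at the gas-phase geometries and is set against the gas phase; energies are electronic, at B3LYP-D3(BJ)/def2-SVP, the barrier counted from the minimum at the reactant end of the path; 0.5 kcal/mol or less counts as about the same. The calculation gives this shift a barrier of 40.5 kcal/mol in the gas phase. In the conductor-like model acetonitrile lowers the barrier by 1.5 kcal/mol and toluene lowers it by 0.8 kcal/mol. In SMD acetonitrile lowers the barrier by 2.0 kcal/mol and toluene lowers it by 1.3 kcal/mol. For each solvent the two continuum models, the conductor-like one and SMD, give barriers within 0.5 kcal/mol of each other. By charge is meant the IAO charge. As drawn, C5 is the phenyl carbon bound to oxygen on the left, O6 is that oxygen, N8 is the nitrogen with the methyl group and C1 is the carbon with the dimethoxymethyl group; C5-N8 forms, C5-O6 breaks, O6-C1 rises to a double bond and C1-N8 drops to a single bond. The labelled atoms bear about as much charge, whatever its sign, at the transition state as at the reactant end of the path. Of every 100 steps computed alike whose labelled atoms bear about as much charge, signs aside, at the transition state, acetonitrile in the conductor-like model lowers the barrier in 51, leaves it about the same in 33 and raises it in 16: this step is one of the 51 with the lower barrier; in SMD acetonitrile lowers this step's barrier.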